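How close do the reacting atoms come at the transition state?

I write the step down: `c1(C)cc(OCc2ccccc2/C(c2nocc2)=N/OC[CH:3]=[CH2:7])c(C)cc1.c1c(ccc(c1)[C:5]#[N+:4][O-:1])F>>c1(F)ccc(cc1)[C:5]1=[N:4][O:1][C@@H:3]([CH2:7]1)CO/N=C(\c1nocc1)c1ccccc1COc1c(ccc(C)c1)C`

The reaction is a cycloaddition of a nitrile oxide to a terminal alkene.

Now I read the partners. The alkene partner is the substrate, and the other one is the fluorophenyl nitrile oxide. In the substrate, C7 is a terminal methylene carbon. C3 is its neighbour. C3 bears a methylene group, joined through oxygen to the nitrogen of a carbon-nitrogen double bond. Everything else in the substrate lies beyond that double bond, and I see it unchanged on the product side. In the nitrile oxide, C5 carries the fluorophenyl ring, N4 bears a formal plus charge and O1 bears a formal minus charge.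

Next, the bonds. In the product, C7 is bonded to C5 and C3 is bonded to O1. So C7-C5 forms and C3-O1 forms. I find no bond that breaks as drawn. C7-C3 falls to a single bond. C5-N4 is drawn as a triple bond in the reactant and as a double bond in the product. The product holds a new five-membered ring.

I commit to the open questions now. How long are the forming bonds at the transition state? How much bond do they carry there? Which partner gives up charge? How large is the barrier? A neural network potential named OrbMol v2 provided both energies and geometries. The potential was built to copy ωB97M-V/def2-TZVPD. Energies and geometries both include a correction from a small network taught on like steps at the potential's target DFT level.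

Lengths come first. The calculation shows C7-C5 of length 2.15 Å and C3-O1 at 2.28 Å at the saddle point. In the product, I read C7-C5 measuring 1.50 Å at the end of the path and C3-O1 measuring 1.44 Å at the path's end.

Now the bond orders. The charges and the Wiberg bond orders were computed with GFN2-xTB. The new bonds carry a C7-C5 bond order of 0.28 in the transition structure and a C3-O1 bond order of 0.19. Beside them I read a C7-C3 bond order of 1.68, a C5-N4 bond order of 2.05 and an N4-O1 bond order of 1.38.

That leaves the charge between the partners. The substrate has given up electron density at the transition state, and the fluorophenyl nitrile oxide has taken up electron density at the transition state.

I turn to the energy. Gas-phase electronic energy is meant, counted from the two partners' complex. The climb comes out as an 18.6 kcal/mol barrier. A single arrangement and conformer of the partners was followed, and a lower one is not ruled out.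

Where does the step finish? I write down an energy of reaction of -44.5 kcal/mol from start to end of the path.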